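`N#C[C:10]1=[C:9](C#N)[C@@:2]2(c3c(F)c(F)c(F)c(F)c3F)[CH:7]=[CH:5][C@@H:6]1[CH2:8][CH2:3]2`

Bridgehead carbon C2 of `N#C[C:10]1=[C:9](C#N)[C@@:2]2(c3c(F)c(F)c(F)c(F)c3F)[CH:7]=[CH:5][C@@H:6]1[CH2:8][CH2:3]2` carries a pentafluorophenyl ring, and its neighbour C9 carries a cyano group; the other bridgehead, C6, carries a hydrogen, and its neighbour C10 carries the second cyano group. Three bridges join C2 and C6: the alkene unit C9-C10 with both cyano groups, the alkene unit C5-C7 with one hydrogen on each carbon, and the saturated unit C8-C3, made of two methylene groups. Any two of these bridges, with the two bridgeheads, close a six-membered ring. The reaction as drawn is `N#C[C:10]1=[C:9](C#N)[C@@:2]2(c3c(F)c(F)c(F)c(F)c3F)[CH:7]=[CH:5][C@@H:6]1[CH2:8][CH2:3]2>>N#C[c:10]1[c:9](C#N)[c:2](-c2c(F)c(F)c(F)c(F)c2F)[cH:7][cH:5][cH:6]1.[CH2:8]=[CH2:3]`, a retro-Diels-Alder fragmentation in which one molecule gives two.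

The saturated bridge hangs on the bridgeheads by two single bonds, and these are the bonds that go: C2-C3 breaks and C6-C8 breaks. C8-C3 rises to a double bond, and the two methylene groups leave as ethylene, `C=C`. The six carbons left behind, C2, C7, C5, C6, C10 and C9, are the ring of the benzene `N#C[c:10]1[cH:6][cH:5][cH:7][c:2](-c2c(F)c(F)c(F)c(F)c2F)[c:9]1C#N`. In that ring C2-C9, C2-C7, C10-C6 and C6-C5 gain double-bond character, and C9-C10 and C5-C7, drawn double in the reactant, lose double-bond character. The two stereocentres of the reactant, C2 and C6, disappear with the bridge. The pentafluorophenyl ring stays on C2 and the cyano groups stay on C9 and C10, so these three substituents stand on adjacent carbons of the product, and C7, C5 and C6 each bear a hydrogen.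

Each number in a solvent rests on single points at the gas-phase geometries, in electronic energy at B3LYP-D3(BJ)/def2-SVP, and is set against the gas phase; the barrier is counted from the minimum at the reactant end of the path; up to 0.5 kcal/mol counts as about the same. The calculation gives this fragmentation a barrier of 26.4 kcal/mol in the gas phase. Acetonitrile lowers the barrier by 1.1 kcal/mol in the conductor-like model and lowers it by 0.7 kcal/mol in SMD. Toluene lowers the barrier by 0.6 kcal/mol in the conductor-like model and leaves it unchanged to the tenth of a kcal/mol in SMD: the second counts as about the same as in the gas phase. Acetonitrile and toluene leave the barrier about where the other does, 0.5 kcal/mol apart, both in the conductor-like model. By charge is meant the IAO charge. The labelled atoms are, as drawn, the eight carbons of the bicyclic skeleton, C2, C3, C5, C6, C7, C8, C9 and C10, at which C2-C3 and C6-C8 break, C8-C3 rises to a double bond, and C2-C9, C2-C7, C10-C6, C6-C5, C9-C10 and C5-C7 change their bond order. At the transition state the labelled atoms bear about as much charge, signs aside, as at the reactant end of the path. Of every 100 steps computed alike whose labelled atoms bear about as much charge, signs aside, at the transition state, acetonitrile in the conductor-like model lowers the barrier in 46, leaves it about the same in 36 and raises it in 18: this step is one of the 46 with the lower barrier; in SMD acetonitrile lowers this step's barrier. On the same geometries the more reliable ωB97M-V/def2-TZVP gives this step a gas-phase barrier of 33.4 kcal/mol.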